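Notes to self on the keto-urea to aziridine step, `C[C:2](C[N:3](C)[C:5](N)=O)=[O:1]>>C[C:2]1([O:1][C:5](N)=O)C[N:3]1C`. Start with what sits where in `C[C:2](=[O:1])C[N:3](C)[C:5](N)=O`. C2 is the ketone carbon: it carries a methyl group, the double bond to O1, and a methylene group that links it to N3. N3 carries a methyl group of its own and the carbamoyl carbon C5. C5 in turn holds an amino group and its own carbonyl oxygen. In the product `C[N:3]1C[C:2]1(C)[O:1][C:5](N)=O` the atoms N3, C2 and the methylene carbon make a three-membered ring, and O1 now bridges C2 and C5.

So the bookkeeping is this. N3-C2 forms. C5-O1 forms. N3-C5 breaks. C2-O1 drops to a single bond. The four reacting atoms N3, C2, O1 and C5 make a ring of four atoms at the transition state, and the carbamoyl group moves from nitrogen to oxygen in the same step in which the small ring closes.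

What would one expect from the structures alone? The forecaster reasoned that N3 would be a poor nucleophile because its lone pair is shared with the carbamoyl carbonyl. It thought that C2 is only moderately electrophilic, and it expected the closing of a three-membered ring to be costly. The forecaster argued that without a solvent any charge separation would have to be relieved inside the molecule by O1 closing onto C5. On all this it expected a barrier above that of ordinary intramolecular additions. On sequence, the forecaster pictured N3 adding to C2 at the start, which should make O1 alkoxide-like, so that O1 would then reach for C5 as N3-C5 loosens. It expected the acyl transfer to trail the ring closure, giving two stages through one saddle point. The forecaster judged the reaction to be uphill toward a strained product, so the transition state should resemble the product.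

Conventions before any numbers: the level is B3LYP-D3(BJ)/def2-SVP in the gas phase and the energies are given in electronic energy, unless something else is named; a barrier is counted from the minimum at the reactant end of the path. Also, by bond order is meant the Wiberg bond order in the IAO basis.

Now walk the path. Where does the top lie, and how do the three bonds stand there? The calculation gives this for the summit: 52% into the stretch of the path in which the bonds change, the electronic energy at B3LYP-D3(BJ)/def2-SVP in the gas phase stands at 65.1 kcal/mol above the minimum at the reactant end of the path; N3-C2 is 1.52 Å long (bond order 0.78), C5-O1 is 1.83 Å long (0.41), N3-C5 is 1.66 Å long (0.63). On the position of the summit: the blind forecast that the transition state would be late does not hold: judged by how far the bond changes have come, the transition state is central.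

The height of the climb comes out of the calculation as a 65.1 kcal/mol barrier in electronic energy above the minimum at the reactant end of the path at B3LYP-D3(BJ)/def2-SVP in the gas phase. A single-point energy on the same geometry gives a 61.3 kcal/mol barrier in electronic energy above the minimum at the reactant end of the path at ωB97M-V/def2-TZVP//B3LYP-D3(BJ)/def2-SVP in the gas phase. On the height: the blind forecast of 45.0 kcal/mol for the barrier in electronic energy above the minimum at the reactant end of the path at B3LYP-D3(BJ)/def2-SVP in the gas phase came out 20.1 kcal/mol too low.

Next thing to look at is the pair of bonds at nitrogen, the one it makes and the one it gives up. By the calculation, along the path N3-C5 lags behind N3-C2. For the ring closure against the new bond at oxygen: the blind forecast that N3-C2 would change before C5-O1 along the path has the numbers leaning its way: they put N3-C2 ahead at the summit, though not by enough on every measure for a firm call.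

Then the question of how the path is built. On that point, the forecast that the path would run in two stages does not hold: the path has a single stage.

Finally the far end of the stretch, where the thing to check is the aziridine ring bond, the carbamate bond at O1, and the distance between N3 and C5. According to the calculation, 100% into the stretch of the path in which the bonds change, the electronic energy at B3LYP-D3(BJ)/def2-SVP in the gas phase stands at 42.8 kcal/mol above the minimum at the reactant end of the path; N3-C2 is 1.40 Å long (bond order 0.99), C5-O1 is 1.41 Å long (0.90), N3-C5 is 2.27 Å long (0.05).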